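`c1coc([C@@H:6]([O:8][CH:5]=[CH2:9])[CH:3]=[CH2:2])n1`

Let us draw the ring of atoms in which the bonds change, going round it atom by atom: C9, C5, O8, C6, C3, C2, and from C2 across the open gap to C9 again. The reactant is `c1coc([C@@H:6]([O:8][CH:5]=[CH2:9])[CH:3]=[CH2:2])n1`. C6 is the stereocentre; it carries the oxazole ring, the oxygen O8 and the vinyl group that begins at C3. O8 in turn carries the other vinyl group, C5 and C9. We see an allyl vinyl ether with a heteroaryl group on the carbon next to oxygen.

Now we read the product, `c1coc(/[CH:6]=[CH:3]/[CH2:2][CH2:9][CH:5]=[O:8])n1`, against it. One bond is new: C9-C2 forms between the two methylene ends. One bond is gone: O8-C6 breaks. The other four trade places around the loop. C5-O8 rises to a double bond and gives the aldehyde. C6-C3 rises to a double bond that stands next to the oxazole. C9-C5 drops to a single bond. C3-C2 drops to a single bond.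

At the saddle point the reacting atoms form a ring of six, and the calculation locates it in the boat shape. The saddle point and the minima on both sides are optimised at B3LYP-D3(BJ)/def2-SVP in the gas phase; every other level we write up is a single point on those geometries.

What do we want on the board? How high is the barrier at the geometry's own level? What does each of the other levels make of the same saddle point? Which way, and by how much, does each shift go?

One convention before any energy is written: barriers are counted from the reactant at its lowest located minimum; unless something else is named they are given in electronic energy, in the gas phase, at B3LYP-D3(BJ)/def2-SVP. At the geometry's own level the step has a 24.5 kcal/mol barrier in electronic energy above the reactant at its lowest located minimum at B3LYP-D3(BJ)/def2-SVP in the gas phase. The energy of the step comes out as a -24.8 kcal/mol reaction energy in electronic energy between the separate, relaxed molecules of the two sides at B3LYP-D3(BJ)/def2-SVP in the gas phase.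

We take the levels by name, beginning with the one that shares its functional with the geometry. There we obtain a 24.8 kcal/mol barrier in electronic energy above the reactant at its lowest located minimum at B3LYP/6-31G(d)//B3LYP-D3(BJ)/def2-SVP in the gas phase. Against our starting number, in electronic energy in the gas phase, the change from B3LYP-D3(BJ)/def2-SVP to B3LYP/6-31G(d)//B3LYP-D3(BJ)/def2-SVP moves the barrier, counted from the reactant at its lowest located minimum, by 0.3 kcal/mol, which counts as about the same.

Next come the two levels built on one other functional, one basis set after the other. With the first basis set the single points yield a 35.0 kcal/mol barrier in electronic energy above the reactant at its lowest located minimum at M06-2X/6-31G(d)//B3LYP-D3(BJ)/def2-SVP in the gas phase. As for the shift, in electronic energy in the gas phase, the change from B3LYP-D3(BJ)/def2-SVP to M06-2X/6-31G(d)//B3LYP-D3(BJ)/def2-SVP raises the barrier, counted from the reactant at its lowest located minimum, by 10.5 kcal/mol. With the second basis set we write down a 34.2 kcal/mol barrier in electronic energy above the reactant at its lowest located minimum at M06-2X/6-311+G(d,p)//B3LYP-D3(BJ)/def2-SVP in the gas phase. Here in electronic energy in the gas phase, the change from B3LYP-D3(BJ)/def2-SVP to M06-2X/6-311+G(d,p)//B3LYP-D3(BJ)/def2-SVP raises the barrier, counted from the reactant at its lowest located minimum, by 9.7 kcal/mol.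

Two range-separated levels remain for the bottom of the board. For one of them, in electronic energy in the gas phase, the change from B3LYP-D3(BJ)/def2-SVP to ωB97X-D/def2-TZVP//B3LYP-D3(BJ)/def2-SVP raises the barrier, counted from the reactant at its lowest located minimum, by 8.2 kcal/mol. For the other, in electronic energy in the gas phase, the change from B3LYP-D3(BJ)/def2-SVP to ωB97M-V/def2-TZVP//B3LYP-D3(BJ)/def2-SVP raises the barrier, counted from the reactant at its lowest located minimum, by 9.6 kcal/mol.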